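What happens between the labelled atoms of `CC[C:4]#[N+:2][CH2-:7].C[C:5]#[C:6]c1cc(F)cc(F)c1>>CC[C:4]1=[N:2][CH2:7][C:6](c2cc(F)cc(F)c2)=[C:5]1C`, and where does the barrier of this step stand among the steps of its class?

In `[CH2-:7][N+:2]#[C:4]CC` an ethyl group sits on C4, and a triple bond joins C4 to N2. N2 bears a formal positive charge and a single bond to C7, a methylene end with a formal negative charge. In the alkyne `C[C:5]#[C:6]c1cc(F)cc(F)c1` the reacting atoms are the two carbons of the triple bond. C5 bears a methyl group, and C6 bears a phenyl ring with a fluorine atom on each of its two meta positions.

The step drawn here, read from left to right, is a 1,3-dipolar cycloaddition of a nitrile ylide to an alkyne.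

Two bonds form, and no bond breaks as drawn. C4-C5 is a new bond between the carbon with the ethyl group and the carbon with the methyl group. C7-C6 is a new bond between the methylene carbon and the carbon with the aryl ring. The product `CC[C:4]1=[N:2][CH2:7][C:6](c2cc(F)cc(F)c2)=[C:5]1C` holds one new ring, five-membered, made of four carbons and one nitrogen. In that ring C5 and C6 are joined by a double bond in place of the triple bond, and C4 and N2 are joined by a double bond as well. N2 and C7 now carry zero formal charge, and C7 is a ring methylene between N2 and C6.

Gas phase, electronic energies, barriers from the complex of the two partners; the geometries come from B3LYP-D3(BJ)/def2-SVP. This step's barrier reads 12.8 kcal/mol at M06-2X/def2-TZVP and 13.1 kcal/mol at ωB97M-V/def2-TZVP, a move by +0.3 kcal/mol. Eight of ten of the 61 steps of its class computed alike show a move between -0.5 kcal/mol and +0.3 kcal/mol, with a median of -0.1 kcal/mol: this step lies at the upper edge of that span. Little comes from the class's median move, -0.1 kcal/mol, so look to the allowance; for a next step computed alike, put the ωB97M-V/def2-TZVP barrier at the M06-2X/def2-TZVP barrier plus the class's median, allowance 0.4 kcal/mol: the sum lay that near in eight of ten or more of the steps counted. With nothing added this step's barriers at M06-2X/def2-TZVP and at ωB97M-V/def2-TZVP lie 0.3 kcal/mol apart; with the median added the sum reads 12.7 kcal/mol and misses by 0.4 kcal/mol: within the allowance; on this step the median added makes the miss larger, not smaller. The 61 steps counted include this step.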